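The bonds to be made and broken stand in `CC(=O)c1ccc[c:4]([N+:5]#[C-:7])c1>>CC(=O)c1ccc[c:4]([C:7]#[N:5])c1`: C4-C7 forms and C4-N5 breaks. As drawn, from left to right, this step is a rearrangement of an isocyanide to a nitrile. The reactant, `[C-:7]#[N+:5][c:4]1cccc(C(C)=O)c1`, is a benzene ring with two substituents. The ring has six carbon atoms, and C4 is one of them. C4 carries the isocyano group through N5, and its two other neighbours are ring carbons. N5 has two neighbours, C4 and C7, and carries a formal positive charge. C7 is the terminal atom of the group: its sole neighbour is N5, to which it is joined by a triple bond, and it carries a formal negative charge. The two formal charges stand on adjacent atoms, and the molecule as a whole is neutral. The second substituent is an acetyl group, a carbonyl carbon bearing a methyl group and an oxygen atom. It stands meta to C4, with one ring carbon bearing hydrogen between the two substituted positions. Each of the other ring positions also bears hydrogen, which makes four ring carbons with hydrogen. The acetyl group and these four positions are drawn alike on both sides of the arrow, and so is the triple bond between the carbon and the nitrogen of the group. In the product, `CC(=O)c1ccc[c:4]([C:7]#[N:5])c1`, the new bond joins C4 to C7: C4 now bears a cyano group through carbon, C7 bears C4 and N5, N5 is the terminal atom, and no atom carries a formal charge. Counted from the reactant at its lowest located minimum; in this class one molecule passes through the saddle point; all at B3LYP-D3(BJ)/def2-SVP, geometries and harmonic frequencies too, as an ideal gas at 298.15 K and 1 atm. The Gibbs free energy of activation is the electronic barrier plus the changes in zero-point energy and thermal enthalpy, plus the entropy term, which is minus the temperature times the change in entropy. This reaction's barrier: 42.1 kcal/mol in electronic energy, 40.7 kcal/mol in free energy; the correction is -1.4 kcal/mol. Over 192 counted reactions of the class: a median of -1.5 kcal/mol, -1.9 kcal/mol to -1.3 kcal/mol for four in five; here it lies inside that range. A margin of 0.4 kcal/mol around the electronic barrier less 1.5 kcal/mol took in at least four in five of these reactions: keep it for a further reaction. What the median correction gives here, 40.6 kcal/mol, misses the computed 40.7 kcal/mol by 0.1 kcal/mol: inside the margin.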